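`COB(OC)[C:8]1=[CH:9][C@@H:10]2[CH:1]=[C:6](C)[C@H:2]1[O:4][C:7]2=O`

The dimethoxyboryl group sits on C8, which is joined to the bridgehead C2. The methyl group sits on C6, the other ring neighbour of C2. C2 also carries the ring oxygen O4, and O4 is bonded to the carbonyl carbon C7. C7 is bonded to the second bridgehead, C10, which carries one hydrogen and has C1 and C9 as its ring neighbours. A lactone bridge thus spans a six-membered carbon ring with double bonds between C8 and C9 and between C1 and C6.

The reaction as drawn is `COB(OC)[C:8]1=[CH:9][C@@H:10]2[CH:1]=[C:6](C)[C@H:2]1[O:4][C:7]2=O>>COB(OC)[c:8]1[cH:2][c:6](C)[cH:1][cH:10][cH:9]1.O=[C:7]=[O:4]`. The step drawn here, read from left to right, is a retro-Diels-Alder loss of carbon dioxide from the bicyclic adduct of a 2-pyrone and an alkyne. Two bonds break, C10-C7 and C2-O4. The six ring carbons end up as a benzene ring carrying the boron group and the methyl group, while C7 and O4 leave as carbon dioxide.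

From these structures the forecaster expected the reaction to run in one stage with no intermediate. The forecaster reasoned that C2-O4 would be the weaker and more polar of the two bonds. It reasoned that negative charge would collect on O4 next to the carbonyl, while it pictured positive charge at C2 relieved by the C8-C9 double bond and the bond from C8 to boron. So C2-O4 should stretch first and C10-C7 should follow. The forecaster judged that both bonds would have to stretch noticeably in the rigid cage, and it expected the transition state to lie about midway. The forecaster assumed that the dimethoxyboryl group would help by stabilising the partial charges, and it guessed a figure for the barrier from extrusions of this kind.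

Now to the calculation. Energies are given in electronic energy at B3LYP-D3(BJ)/def2-SVP in the gas phase, unless something else is named, and a barrier is counted from the minimum at the reactant end of the path, and by bond order is meant the Wiberg bond order in the IAO basis, by charge the IAO charge. The bonds to watch are C10-C7 and C2-O4. 2% into the stretch of the path in which the bonds change, the electronic energy at B3LYP-D3(BJ)/def2-SVP in the gas phase stands at 4.1 kcal/mol above the minimum at the reactant end of the path; C10-C7 is 1.57 Å long (bond order 0.88), C2-O4 is 1.59 Å long (0.81).

Where does the transition state lie? The transition state lies at 35% of the stretch of the path in which the bonds change. The blind forecast that the transition state would be central does not hold: judged by how far the bond changes have come at the transition state, 39% on average (under 40% early, over 60% late), the transition state is early; the per cent of the stretch says where it lies on the way, which is another measure.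

How high is that pass? The calculation finds a barrier of 19.4 kcal/mol in electronic energy above the minimum at the reactant end of the path at ωB97M-V/def2-TZVP//B3LYP-D3(BJ)/def2-SVP in the gas phase. Next to it stands a barrier of 14.5 kcal/mol in electronic energy above the minimum at the reactant end of the path at B3LYP-D3(BJ)/def2-SVP in the gas phase. The blind forecast of 28.0 kcal/mol for the barrier in electronic energy above the minimum at the reactant end of the path at B3LYP-D3(BJ)/def2-SVP in the gas phase came out 13.5 kcal/mol too high.

Do the two bonds break together or one after the other? C2-O4 reaches half of its change at 35% of the stretch of the path in which the bonds change, and C10-C7 reaches half of its change at 51% of that stretch. C2-O4 is further along than C10-C7 at the transition state. As for the sequence of the two bonds, the blind forecast that C2-O4 would change before C10-C7 along the path holds: along the path C10-C7 lags behind C2-O4. The forecast that the path would run in one stage holds: the path runs in one stage.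

Back to C10-C7 and C2-O4: 95% into the stretch of the path in which the bonds change, the electronic energy at B3LYP-D3(BJ)/def2-SVP in the gas phase stands at 22.0 kcal/mol below the minimum at the reactant end of the path; C10-C7 is 2.34 Å long (bond order 0.09), C2-O4 is 2.38 Å long (0.02). At 95% of that stretch the path is not yet at its end: the energy there lies 27.0 kcal/mol above the minimum at the product end of the path. The whole step has a reaction energy in electronic energy between the minima at the two ends of the path at B3LYP-D3(BJ)/def2-SVP in the gas phase that comes to -49.0 kcal/mol.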